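`[CH2:4]=[N+:6]=[N-:3].Fc1ccc(C[C:5]#[CH:1])cc1`

Five atoms make up the ring in which the bonds change: C4, N6 and N3 from one partner, C5 and C1 from the other. The reaction as drawn is `[CH2:4]=[N+:6]=[N-:3].Fc1ccc(C[C:5]#[CH:1])cc1>>Fc1ccc(C[C:5]2=[CH:1][N:3]=[N:6][CH2:4]2)cc1`. As drawn, from left to right, this step is a 1,3-dipolar cycloaddition of a diazo compound to an alkyne.

Take the left side one partner at a time. One partner, `[CH2:4]=[N+:6]=[N-:3]`, is a chain of three atoms: C4 is a methylene carbon with two hydrogens, double-bonded to N6, which carries the formal plus charge, and N6 is double-bonded to N3, which carries the formal minus charge. The other partner, `[CH:1]#[C:5]Cc1ccc(F)cc1`, ends in a triple bond between C5 and C1. C1 carries one hydrogen. C5 carries a methylene group, and that methylene is attached to a benzene ring with a fluorine para to it.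

Joining the two ends of the three-atom chain to the two alkyne carbons gives the ring of `Fc1ccc(C[C:5]2=[CH:1][N:3]=[N:6][CH2:4]2)cc1`. Two bonds form, C4-C5 and N3-C1. C4-N6 drops to a single bond, and C5-C1 goes from a triple bond to a double bond. N3 and N6 stay joined. The formal charges on N6 and N3 are gone in the product as drawn. The methylene link and the fluorinated benzene ring stay on C5.

A synthetic chemist wants two things from this result: where the highest point comes along the way, and how high it is.

For the energies here, unless something else is named, an energy here is an electronic energy at B3LYP-D3(BJ)/def2-SVP in the gas phase and a barrier is counted from the complex of the two partners. For the bonds, by bond order is meant the Wiberg bond order in the IAO basis. The path runs in one stage.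

Look at the gaps C4-C5 and N3-C1: once 2% of the stretch of the path in which the bonds change lies behind, the electronic energy at B3LYP-D3(BJ)/def2-SVP in the gas phase has come to 10.0 kcal/mol above the complex of the two partners; C4-C5 measures 2.62 Å (bond order 0.07), N3-C1 measures 2.60 Å (0.06).

How far along the way does the transition state stand? 31% of the stretch of the path in which the bonds change lies before the transition state.

And judged by the bonds themselves? Judged by how far the bond changes have come at the transition state, 27% on average (under 40% early, over 60% late), the transition state is early; the per cent of the stretch says where it lies on the way, which is another measure.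

How high is that saddle point? The calculation gives an 18.3 kcal/mol barrier at B3LYP-D3(BJ)/def2-SVP in the gas phase, in electronic energy, above the complex of the two partners. Beside it stands a 20.7 kcal/mol barrier at ωB97M-V/def2-TZVP//B3LYP-D3(BJ)/def2-SVP in the gas phase, in electronic energy, above the complex of the two partners.

Now look at C4 and C5, and at N3 and C1: once 51% of the stretch of the path in which the bonds change lies behind, the electronic energy at B3LYP-D3(BJ)/def2-SVP in the gas phase has come to 9.9 kcal/mol above the complex of the two partners; C4-C5 measures 1.97 Å (bond order 0.64), N3-C1 measures 2.14 Å (0.53).

The path goes on beyond the point at 51% of that stretch: the energy there is still 59.9 kcal/mol above the minimum at the product end of the path. The whole step comes out at a reaction energy of -50.0 kcal/mol at B3LYP-D3(BJ)/def2-SVP in the gas phase, in electronic energy, between the minima at the two ends of the path.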